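Start with the drawing and trust only what it shows: `O=[N+]([O-])c1cccc(=[S:2])[nH:8]1.[OH2:3]>>O=[N+]([O-])c1cccc([SH:2])[n:8]1.[OH2:3]`. The organic molecule has a ring of six atoms, and a nitro group stands on one of its carbons. N8 belongs to that ring and carries H8. One ring neighbour of N8 is the carbon with the nitro group; the other is the carbon that holds S2 by a double bond. S2 and N8 are thus joined to one and the same ring carbon. The other reactant is a water molecule with H3 on O3. In the products, the former H3 sits on S2, N8 carries no hydrogen, and a new water molecule holds the former H8 on O3. H8-O3 forms, S2-H3 forms, H8-N8 breaks and O3-H3 breaks.

As drawn, from left to right, this step is a tautomerisation by a 1,3-proton shift over one relay molecule.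

Before any figure, the terms need fixing: energies are given in electronic energy at B3LYP-D3(BJ)/ma-def2-SVP (with p functions on hydrogen) in a conductor-like polarizable continuum model of water, unless something else is named, and a barrier is counted from the complex of the two partners; the geometries were optimised in that medium too. The same care goes for the bonds: bond orders are Wiberg bond orders in the IAO basis and charges are IAO charges.

Take H8, drawn on N8: how far does it stand from N8 and from O3 near the start of the stretch? Once 2% of the stretch of the path in which the bonds change lies behind, the electronic energy at B3LYP-D3(BJ)/ma-def2-SVP (with p functions on hydrogen) in a conductor-like polarizable continuum model of water has come to 1.1 kcal/mol above the complex of the two partners; H8-O3 measures 1.64 Å (bond order 0.14), S2-H3 measures 2.15 Å (0.13), H8-N8 measures 1.06 Å (0.72), O3-H3 measures 0.99 Å (0.75).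

Where does the transition state lie? The transition state lies at 53% of the stretch of the path in which the bonds change. How high is it? The calculation gives a barrier above the complex of the two partners, in electronic energy at B3LYP-D3(BJ)/ma-def2-SVP (with p functions on hydrogen) in a conductor-like polarizable continuum model of water that comes to 11.2 kcal/mol. Beside it stands a barrier above the complex of the two partners, in electronic energy at ωB97M-V/def2-TZVP//B3LYP-D3(BJ)/ma-def2-SVP (with p functions on hydrogen) in a conductor-like polarizable continuum model of water that comes to 11.3 kcal/mol. How far have the bond changes come there? Judged by how far the bond changes have come at the transition state, 61% on average (under 40% early, over 60% late), the transition state is late; the per cent of the stretch says where it lies on the way, which is another measure. And H8-N8 against O3-H3 at that saddle point: which has come further? At the transition state, O3-H3 is less advanced than H8-N8.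

The path runs in one stage. Do the four bonds change together or one after the other? Along the path H8-O3 and H8-N8 change together, and along the path S2-H3 and O3-H3 change together. Across the two pairs, along the path S2-H3 lags behind H8-N8, and along the path O3-H3 lags behind H8-O3. Where on the stretch does each pair reach its midpoint? H8-N8 is half changed at 33% of the stretch of the path in which the bonds change, and O3-H3 is half changed at 56% of that stretch.

Now turn to S2: how close is H3 to it at a point past the transition state, and what is left of H8-N8? Once 75% of the stretch of the path in which the bonds change lies behind, the electronic energy at B3LYP-D3(BJ)/ma-def2-SVP (with p functions on hydrogen) in a conductor-like polarizable continuum model of water has come to 6.7 kcal/mol above the complex of the two partners; H8-O3 measures 0.99 Å (bond order 0.72), S2-H3 measures 1.40 Å (0.80), H8-N8 measures 1.73 Å (0.14), O3-H3 measures 1.58 Å (0.16). At 75% of that stretch the path is not yet at its end: the energy there lies 3.3 kcal/mol above the minimum at the product end of the path. The computed figure for the step is a 3.4 kcal/mol reaction energy between the minima at the two ends of the path, in electronic energy at B3LYP-D3(BJ)/ma-def2-SVP (with p functions on hydrogen) in a conductor-like polarizable continuum model of water.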